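`C/[CH:7]=[CH:6]\C.C[N:1](O)[C:5](=O)O`

Bonds to make and break among N1, C5, C6 and C7, from the drawing: `C/[CH:7]=[CH:6]\C.C[N:1](O)[C:5](=O)O>>C[C@H:7]([C@H:6](C)[C:5](=O)O)[N:1](C)O`. Sorted by what happens to the bonds, this step stands with steps that start from two molecules, from a public data set, recomputed alike, in which likewise a carbon-carbon bond forms, a carbon-nitrogen bond forms, a carbon-nitrogen bond breaks and a carbon-carbon double bond becomes a single bond. The class takes in which changing bonds share an atom and leaves out all else in a structure; in size the members go up to 10 non-hydrogen atoms.

One molecule is a four-carbon alkene: C6 and C7 share the double bond, each bears one hydrogen and one methyl group, and the two methyl groups are drawn cis. The other is a small carboxyl compound built on nitrogen. C5 is the carboxyl carbon, with a doubly bonded oxygen and a hydroxy group, and its third bond goes to N1. N1 bears a methyl group and a hydroxy group as well, and no hydrogen. Neither molecule has a ring or a formal charge as drawn. N1-C5 breaks, which separates the carboxyl group from the nitrogen. The new bond C5-C6 joins the carboxyl carbon to one alkene carbon, the new bond N1-C7 joins the nitrogen to the other, and C6-C7 drops to a single bond. Two molecules become one, with no atom lost. At the saddle point N1, C5, C6 and C7 form a ring of four atoms, and each of the four changing bonds is one side of it. The product is an open chain. C6 now bears the carboxyl group, a methyl group, a hydrogen and C7; C7 bears N1, a methyl group and a hydrogen; N1 bears C7, a methyl group and a hydroxy group. C6 and C7 are both drawn as stereocentres.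

Barriers from the separated molecules, in electronic energy, in the gas phase, on geometries optimised at B3LYP-D3(BJ)/def2-SVP. This step's barrier reads 51.9 kcal/mol at B3LYP/def2-SVP and 43.3 kcal/mol at B3LYP-D3(BJ)/def2-SVP, a move by -8.6 kcal/mol. Eight of ten of the 217 steps of its class computed alike show a move between -9.3 kcal/mol and -5.9 kcal/mol, with a median of -7.1 kcal/mol: this step lies inside that span. For a next step of this class computed alike, add the class's median to its barrier at B3LYP/def2-SVP and allow 2.2 kcal/mol either way for the barrier at B3LYP-D3(BJ)/def2-SVP: it held in eight of ten or more of these steps. Taken as it is, this step's barrier at B3LYP/def2-SVP misses the one at B3LYP-D3(BJ)/def2-SVP by 8.6 kcal/mol; the class's median added gives a sum of 44.8 kcal/mol, 1.5 kcal/mol away: within the allowance. This step is one of the 217 steps counted.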